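`CS[CH:4]=[C:1]=O.CC(C)(C)OC[CH:8]=[O:6]>>CS[C@H:4]1[C:1](=O)[O:6][C@H:8]1COC(C)(C)C`

`O=[C:1]=[CH:4]F.CC(C)(C)OC[CH:8]=[O:6]>>CC(C)(C)OC[C@H:8]1[C@@H:4](F)[C:1](=O)[O:6]1`

The two reactions drawn here belong to one class: read from left to right, each is a [2+2] cycloaddition of a ketene with a carbonyl compound to a beta-lactone.

Same in both: one partner is an aldehyde. Its carbonyl carbon C8 is double-bonded to O6 and carries one hydrogen and a methylene group, and that methylene bears the oxygen of a tert-butyl ether. The other partner is a ketene in both. C1 sits in the middle, double-bonded to its own oxygen on one side and to C4 on the other, and C4 carries one hydrogen. Two bonds form in each reaction: C4-C8 and C1-O6. C4-C1 drops to a single bond, and so does C8-O6. No bond is drawn as breaking.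

The one group that is changed sits on C4: a methylthio group in the methylthio member, a fluorine atom in the fluoro member. C4 gains a bond in the reaction. The changed group therefore stands directly on a reacting atom, and it stays attached there in the product.

Each product is a beta-lactone, with a four-membered ring of three carbons and one oxygen. In that ring, C1 is the carbonyl carbon, O6 is the ring oxygen, and C8 carries the tert-butyl ether side chain.

A barrier means, for both members, the height above the separated molecules; at 1.0 kcal/mol or less a gap counts as too close to call; both kinds of energy are asked on one set of geometries, optimised at B3LYP-D3(BJ)/def2-SVP, with the harmonic frequencies from there; all barriers here come from one level, B3LYP-D3(BJ)/def2-SVP, in the gas phase; 298.15 K and 1 atm, ideal gas, are the conditions of the free energies; at the saddle point the two molecules move as one: of two molecules' translation and rotation only one molecule's is left, and the free energy counts that loss where the electronic energy does not.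

In electronic energy the calculation gives 14.9 kcal/mol for the methylthio member and 6.6 kcal/mol for the fluoro member: the fluoro member has the lower one, by 8.3 kcal/mol.

The methylthio member's barrier stands at 29.8 kcal/mol and the fluoro member's at 21.1 kcal/mol in free energy; the fluoro member's is the lower by 8.7 kcal/mol.

With the change of the kind of energy the methylthio member's barrier moves by +14.9 kcal/mol and the fluoro member's by +14.5 kcal/mol; with its sign, as the fluoro member's barrier less the methylthio member's, the gap reads -8.3 kcal/mol and then -8.7 kcal/mol: a move of 0.4 kcal/mol.

Across 461 counted pairs of 357 reactions in this class, a single barrier moves by a median of 14.1 kcal/mol, the gap of a pair by a median of 0.3 kcal/mol, signs left aside; eight of ten gaps keep within 0.8 kcal/mol; the order that is called in electronic energy, in 338 pairs, stands in free energy in 325, is turned round in none and is too close to call in 13; this pair is among those counted.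

When a further pair of the class is taken up, what the gap is in electronic energy serves as the estimate in free energy, and 0.8 kcal/mol is what eight of ten keep within; against a gap's 0.3 kcal/mol, a barrier's own median move is 14.1 kcal/mol: twice as much or more; the 0.8 kcal/mol comes from the spread of the gaps' moves and holds nothing of the error of the harmonic treatment.

For this pair the gap's move is 0.4 kcal/mol: within the 0.8 kcal/mol of eight in ten; and the order stands: the lower barrier is the fluoro member's in electronic energy and in free energy.

How often such an estimate holds was counted on some computed cases of the class; for further cases it may hold less often.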